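`FC(F)(F)[C:2]([O:9][C@H:4](C1CC1)[CH:7]=[CH2:3])=[NH:6]`

A trifluoromethyl group stands on C2 and a cyclopropyl ring on C4 in the reaction `FC(F)(F)[C:2]([O:9][C@H:4](C1CC1)[CH:7]=[CH2:3])=[NH:6]>>FC(F)(F)[C:2](=[O:9])[NH:6][CH2:3]/[CH:7]=[CH:4]/C1CC1`. As drawn, from left to right, this step is a [3,3]-sigmatropic rearrangement of an allylic imidate to an amide (the Overman type). In the reactant the imidate carbon C2 bears the trifluoromethyl group, O9 and the doubly bonded N6, which carries one hydrogen. O9 links C2 to C4, a stereocentre that bears one hydrogen, the cyclopropyl ring and a vinyl group made up of C7 and C3. C7 carries one hydrogen, and C3 is the methylene end of the vinyl group, with two hydrogens. The cyclopropyl ring is attached to C4, and none of its bonds stands among those that change; the same is true of the trifluoromethyl group on C2. The reacting atoms are N6, C2, O9, C4, C7 and C3. One bond forms and one breaks: N6-C3 forms, joining the nitrogen to the methylene end, and O9-C4 breaks, detaching the oxygen from the stereocentre. In the imidate unit, C2-O9 rises to a double bond and N6-C2 drops to a single bond. In the allyl chain, C4-C7 rises to a double bond and C7-C3 drops to a single bond. At the saddle point the six reacting atoms form a ring with the shape of a chair. The product is a secondary amide in which N6 bears one hydrogen and the methylene carbon C3, and C4, no longer a stereocentre, carries the cyclopropyl ring on a trans double bond to C7. The geometries come from B3LYP-D3(BJ)/def2-SVP; the barriers, electronic energies in the gas phase, count from the reactant at its lowest located minimum. From M06-2X/def2-TZVP to ωB97M-V/def2-TZVP this step's barrier goes from 34.9 kcal/mol to 33.2 kcal/mol: by -1.7 kcal/mol. That move has a median of -2.1 kcal/mol in its class (85 steps computed alike) and runs from -3.0 kcal/mol to -1.4 kcal/mol in eight of ten: this step lies inside that span. Add the class's median to a barrier at M06-2X/def2-TZVP: in eight of ten or more of these steps the sum lay within 0.9 kcal/mol of the barrier at ωB97M-V/def2-TZVP; on a next step of the class allow for as much. For this step the sum is 32.8 kcal/mol and the barrier at ωB97M-V/def2-TZVP 33.2 kcal/mol: 0.4 kcal/mol apart, within the allowance; with nothing added the two barriers lie 1.7 kcal/mol apart; this step is itself among the 85 steps counted.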